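What sits on the reacting atoms of `N#CC[N+:1]#[C-:8].Cl[c:4]1[n:5][n:7][c:3](Cl)[n:10][n:2]1>>N#CC[N:1]=[C:8]1[C@@:4]2(Cl)[N:5]=[N:7][C@:3]1(Cl)[N:10]=[N:2]2`? C8 is the terminal carbon of the isocyanide, with a formal negative charge and no substituent, and its only neighbour is N1, which bears the formal positive charge and the cyanomethyl group. In the six-membered ring, C3 and C4 stand opposite each other. Each carries a chlorine and has two ring nitrogens beside it: N2 and N5 at C4, N7 and N10 at C3. As drawn, from left to right, this step is a [4+1] cycloaddition of an isocyanide to a 1,2,4,5-tetrazine. The new bonds C8-C4 and C8-C3 both end on C8, so a one-carbon bridge joins C3 and C4. In the drawn product, N2-N10 and N7-N5 rise to double bonds, while C4-N2, C4-N5, N10-C3 and C3-N7 drop to single bonds and N1-C8 drops from a triple to a double bond.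

What would one expect from these structures alone? The forecaster reasoned that C8 would donate its lone pair into an electron-poor ring. It thought that the chlorines directed this attack to C3 and C4. The cyanomethyl group should weaken the donor slightly and raise the barrier a little. The forecaster judged that the electron poverty of the ring should keep the step accessible. It argued that the new carbon-carbon bonds should outweigh the lost ring stabilisation and the cost of the bicyclic frame. The divalent carbon should also release energy on becoming an imine carbon, and the forecaster concluded that the step should run downhill.

How high is the saddle point, then? Unless something else is named, an energy here is an electronic energy at ωB97M-V/def2-TZVP on geometries from B3LYP-D3(BJ)/def2-SVP in the gas phase and a barrier is counted from the separated molecules. The climb comes out as a barrier of 16.7 kcal/mol at ωB97M-V/def2-TZVP//B3LYP-D3(BJ)/def2-SVP in the gas phase, in electronic energy, above the separated molecules. The blind forecast of 17.0 kcal/mol for the barrier in electronic energy above the separated molecules at ωB97M-V/def2-TZVP//B3LYP-D3(BJ)/def2-SVP in the gas phase turned out 0.3 kcal/mol too high, which counts as a hit.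

Is that the height the molecules meet? Zero-point energy is the vibrational energy that a molecule keeps even in its lowest state. With that term the saddle point stands at a barrier of 17.6 kcal/mol at ωB97M-V/def2-TZVP//B3LYP-D3(BJ)/def2-SVP in the gas phase, in electronic energy with zero-point energy, above the separated molecules. At B3LYP-D3(BJ)/def2-SVP in the gas phase, electronic energy with zero-point energy in place of electronic energy moves the barrier, counted from the separated molecules, by 0.9 kcal/mol: the two values count as about the same. Enthalpy comes next, with a barrier of 17.2 kcal/mol at ωB97M-V/def2-TZVP//B3LYP-D3(BJ)/def2-SVP in the gas phase, in enthalpy, above the separated molecules. What does free energy do? The calculation has a barrier of 28.3 kcal/mol at ωB97M-V/def2-TZVP//B3LYP-D3(BJ)/def2-SVP in the gas phase, in free energy (harmonic, 1 atm), above the separated molecules. At B3LYP-D3(BJ)/def2-SVP in the gas phase, free energy (harmonic, 1 atm) in place of electronic energy raises the barrier, counted from the separated molecules, by 11.6 kcal/mol. Treating the low modes differently brings a barrier of 29.8 kcal/mol at ωB97M-V/def2-TZVP//B3LYP-D3(BJ)/def2-SVP in the gas phase, in free energy (low modes after Grimme, 1 atm), above the separated molecules. The standard state remains to be asked about: the two treatments give a barrier of 26.4 kcal/mol at ωB97M-V/def2-TZVP//B3LYP-D3(BJ)/def2-SVP in the gas phase, in free energy (harmonic, 1 M), above the separated molecules and a barrier of 27.9 kcal/mol at ωB97M-V/def2-TZVP//B3LYP-D3(BJ)/def2-SVP in the gas phase, in free energy (low modes after Grimme, 1 M), above the separated molecules.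

From where should the count start? Two partners offer the separated molecules or the complex that they form. Counted from the complex of the two partners the barrier in electronic energy at B3LYP-D3(BJ)/def2-SVP in the gas phase is 6.2 kcal/mol higher than counted from the separated molecules. One caution: in a basis of this size each partner borrows the other's basis functions once the two are close, which lowers the complex and the transition state by a few kcal/mol against the separated molecules (basis-set superposition). What does the complex give as a zero for the main figures? Counted from it, the climb is a barrier of 21.4 kcal/mol at ωB97M-V/def2-TZVP//B3LYP-D3(BJ)/def2-SVP in the gas phase, in electronic energy, above the complex of the two partners. The free-energy count from that zero comes to a barrier of 25.3 kcal/mol at ωB97M-V/def2-TZVP//B3LYP-D3(BJ)/def2-SVP in the gas phase, in free energy (harmonic, 1 atm), above the complex of the two partners.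

Where does the step lead? The two sides show a reaction energy of -7.6 kcal/mol at ωB97M-V/def2-TZVP//B3LYP-D3(BJ)/def2-SVP in the gas phase, in electronic energy, between the separate, relaxed molecules of the two sides. The blind forecast of -22.0 kcal/mol for the reaction energy in electronic energy between the separate, relaxed molecules of the two sides at ωB97M-V/def2-TZVP//B3LYP-D3(BJ)/def2-SVP in the gas phase turned out 14.4 kcal/mol too low. The path has a reaction energy of -2.9 kcal/mol at ωB97M-V/def2-TZVP//B3LYP-D3(BJ)/def2-SVP in the gas phase, in electronic energy, between the minima at the two ends of the path. The calculation also reaches a reaction energy of -0.3 kcal/mol at B3LYP-D3(BJ)/def2-SVP in the gas phase, in electronic energy, between the minima at the two ends of the path.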